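The forecaster could see the structures, the bonds that change, the level and the medium, and it could see no number of the calculation. The step as drawn is `COC(=O)[N-:3][N+:8](C)=[CH2:7].C1CC1[CH:4]=[CH2:2]>>COC(=O)[N:3]1[N:8](C)[CH2:7][CH2:2][C@H:4]1C1CC1`.

The step drawn here, read from left to right, is a 1,3-dipolar cycloaddition of an azomethine imine to an alkene.

Partner A is `[CH2:7]=[N+:8](C)[N-:3]C(=O)OC`, which bears N3, C7 and N8, and partner B is `[CH2:2]=[CH:4]C1CC1`, which bears C2 and C4. N3 carries the formal negative charge and the ester group. N8 carries the formal positive charge and a methyl group, and a double bond joins it to C7. C2 and C4 are the two alkene carbons, and the cyclopropyl group stands on C4. C7-C2 and N3-C4 are the bonds that form. The product carries a five-membered ring.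

What should a reader of these structures look for? The forecaster reasoned that C7 would be the most electrophilic atom of partner A. It reasoned that the ester group would deactivate N3 as a nucleophile. The cyclopropyl group was expected to raise the electron density at C2. The forecaster concluded that C7-C2 would be the shorter bond at the transition state, and that N3-C4 would be the longer one. The forecaster reasoned that the barrier would be that of a moderately reactive dipole meeting an ordinary, unactivated alkene. The forecaster pictured both forming bonds as still long at the transition state. It concluded that the transition state would lie midway along the path.

How high is the climb? Unless something else is named, an energy here is an electronic energy at ωB97M-V/def2-TZVP on geometries from B3LYP-D3(BJ)/def2-SVP in the gas phase and a barrier is counted from the complex of the two partners. The path computed for this step runs through the exo saddle point. The calculation gives a barrier of 8.3 kcal/mol at ωB97M-V/def2-TZVP//B3LYP-D3(BJ)/def2-SVP in the gas phase, in electronic energy, above the complex of the two partners. The blind forecast of 20.0 kcal/mol for the barrier in electronic energy above the complex of the two partners at ωB97M-V/def2-TZVP//B3LYP-D3(BJ)/def2-SVP in the gas phase proved 11.7 kcal/mol too high.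

How long are the forming bonds at the saddle point? The optimised structure has C7-C2 measuring 2.22 Å at the transition state. The forecast of 2.20 Å for C7-C2 proved 0.02 Å too short, which counts as a hit. At the second forming bond the same structure has N3-C4 measuring 2.42 Å. The forecast of 2.50 Å for N3-C4 proved 0.08 Å too long, which counts as a hit. The saddle point carries a single imaginary frequency of 292i cm-1. Of the stretching of the two forming bonds in the imaginary mode, C7-C2 makes up 86%. Along the path the bonds change in one stage.

Where does the path end? The finished ring has C7-C2 measuring 1.54 Å at the product end of the path and N3-C4 measuring 1.48 Å. The step as a whole comes with a reaction energy of -51.1 kcal/mol at ωB97M-V/def2-TZVP//B3LYP-D3(BJ)/def2-SVP in the gas phase, in electronic energy, between the minima at the two ends of the path.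

What does reaching the saddle point cost each partner? Partner A takes 13.9 kcal/mol of electronic energy to distort partner A into its transition-state shape at B3LYP-D3(BJ)/def2-SVP in the gas phase. Partner B takes 4.8 kcal/mol of electronic energy to distort partner B into its transition-state shape at B3LYP-D3(BJ)/def2-SVP in the gas phase. Against these stands an electronic interaction energy of -17.1 kcal/mol between the two distorted partners at the transition state at B3LYP-D3(BJ)/def2-SVP in the gas phase.

Which orbital pair stands closer, and which way does charge move? The gap from the HOMO of partner B to the LUMO of partner A at B3LYP-D3(BJ)/def2-SVP, 4.9 eV, is smaller than the gap from the HOMO of partner A to the LUMO of partner B at B3LYP-D3(BJ)/def2-SVP, 6.4 eV. Charges are IAO charges and bond orders are Wiberg bond orders in the IAO basis, at B3LYP-D3(BJ)/def2-SVP. Partner B has given up 0.07 e of charge at the transition state, and partner A has taken up 0.07 e of charge at the transition state.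

How far have the bonds come? The saddle point shows C7-C2 with a bond order of 0.35 at the transition state and N3-C4 with a bond order of 0.21. It also shows C7-N8 with a bond order of 1.41 and C2-C4 with a bond order of 1.57. C7-C2 has covered 33% of the way to its product bond order, and N3-C4 has covered 20% of the way to its product bond order. On average the two forming bonds stand at 27% of their change in bond order. The blind forecast that the transition state would be central does not hold: this is an early transition state.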